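What has to be made and broken in `N#C[c:8]1[cH:2][cH:7]o[cH:5]1.CC1(C)CC(C)(C)[C:4]1=[S:1]>>CC1(C)CC(C)(C)[C:4]12[C@H:5]1O[C@H:7]([CH:2]=[C:8]1C#N)[S:1]2`, and what barrier belongs to it?

Two bonds have to be made, C5-C4 and C7-S1, and nothing is broken outright: the double bonds of the two molecules are what change. The step drawn here, read from left to right, is a hetero-Diels-Alder reaction of a diene with a thiocarbonyl compound.

The diene is a furan ring. C5 and C7 each carry one hydrogen and are joined through the ring oxygen. Between them lie C8, which bears the cyano group, and C2, which bears a hydrogen. As drawn, C5-C8 and C2-C7 are the double bonds of the ring, and C8-C2 is the single bond linking them.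

The partner is a four-membered carbon ring. C4 is its thiocarbonyl carbon, double-bonded to S1. Both ring carbons next to C4 bear two methyl groups, and a methylene closes the ring opposite C4.

On the diene, C5-C8 drops to a single bond, C2-C7 drops to a single bond, and C8-C2 rises to a double bond. In the partner, C4-S1 drops to a single bond.

New in the product is a six-membered ring of C4, C5, C8, C2, C7 and S1, with the oxygen as a bridge from C5 to C7. C4 is now a spiro centre shared with the four-membered ring, and C5 and C7 are now stereocentres that each keep a hydrogen.

In this class two molecules meet at the saddle point; level, geometries and harmonic frequencies: B3LYP-D3(BJ)/def2-SVP; ideal gases, 298.15 K, 1 atm each; barriers count from the separated molecules. Three terms lead from the electronic barrier to the free energy of activation: zero-point energy, thermal enthalpy, and minus the temperature times the entropy, each as a change. This step has an electronic barrier of 14.9 kcal/mol; in free energy it stands at 30.7 kcal/mol: a correction of +15.8 kcal/mol. By itself the entropy term is +15.2 kcal/mol: two molecules that moved freely are one unit at the saddle point, and that motion is now vibration. The median of the corrections over 148 counted steps of this class is +14.7 kcal/mol; between +13.8 kcal/mol and +15.8 kcal/mol lie four of five; the step told here lies at the upper end of that range. The electronic barrier of a further step, raised by 14.7 kcal/mol, estimates the barrier in free energy; the margin, 1.1 kcal/mol, was enough for at least four in five counted steps. Checked on this step itself: 29.6 kcal/mol from the rule, 30.7 kcal/mol from the calculation, a distance of 1.1 kcal/mol, inside the margin.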